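`COC(=O)[C@@H]1[C@@H](OC)[C@@H:6]2[C:9](=O)[O:8][C@H:5]1[CH:7]=[CH:1]2`

Start with what the drawing shows. C5 carries the ring oxygen O8, and its neighbour in the ring carries the ester group. C6 carries the carbonyl carbon C9, and its neighbour in the ring carries the methoxy group. Both C5 and C6 are attached to the double bond between C7 and C1.

The step as drawn is `COC(=O)[C@@H]1[C@@H](OC)[C@@H:6]2[C:9](=O)[O:8][C@H:5]1[CH:7]=[CH:1]2>>O=[C:9]=[O:8].COC(=O)[C@@H]1[C@@H](OC)[CH:6]=[CH:1][CH:7]=[CH:5]1`. The step drawn here, read from left to right, is a retro-Diels-Alder loss of carbon dioxide from the bicyclic adduct of a 2-pyrone and an alkene. Two bonds break: C5-O8 and C6-C9. Carbon dioxide leaves with O8 and C9, and O8-C9 rises to a double bond. In the six-membered ring that stays behind, C6-C1 and C7-C5 rise to double bonds and C1-C7 drops to a single bond.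

From these structures the forecaster expected a single stage with no intermediate. It reasoned that C5-O8 would run ahead of C6-C9 along the path, because the carbon-oxygen bond should be the weaker of the two and C5 should gain allylic stabilization from the double bond beside it. The forecaster expected a central transition state. The forecaster argued that two sigma bonds would break in one motion with only partial compensation from the developing pi bonds.

Now the path itself. For the energies below, barriers are counted from the minimum at the reactant end of the path; unless something else is named they are given in electronic energy, in the gas phase, at B3LYP-D3(BJ)/def2-SVP. And for the bonds, bond orders are Wiberg bond orders in the IAO basis and charges are IAO charges. On the climb, the pair to watch is C5-O8 and C6-C9: at 23% of the stretch of the path in which the bonds change the electronic energy at B3LYP-D3(BJ)/def2-SVP in the gas phase is 20.9 kcal/mol above the minimum at the reactant end of the path, with C6-C9 at 1.57 Å (bond order 0.87), C5-O8 at 1.89 Å (0.63).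

Where does the transition state lie? The transition state lies at 51% of the stretch of the path in which the bonds change. As to its place on the scale of bond change, the blind forecast that the transition state would be central holds: the two breaking bonds have made 53% of their change in bond order at the transition state, on average: by that measure (under 40% early, over 60% late) it is central; where it lies on the way, in per cent of the stretch, is another measure.

Do C5-O8 and C6-C9 change together or one after the other? The blind forecast that C5-O8 would change before C6-C9 along the path holds: along the path C6-C9 lags behind C5-O8. C5-O8 is half changed at 37% of the stretch of the path in which the bonds change, and C6-C9 is half changed at 60% of that stretch. The blind forecast that the path would run in one stage holds: along the path the bonds change in one stage.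

How high does the transition state stand? The calculation gives a barrier of 37.7 kcal/mol in electronic energy above the minimum at the reactant end of the path at ωB97M-V/def2-TZVP//B3LYP-D3(BJ)/def2-SVP in the gas phase. The path's own energies give a barrier of 30.5 kcal/mol in electronic energy above the minimum at the reactant end of the path at B3LYP-D3(BJ)/def2-SVP in the gas phase. The blind forecast of 31.0 kcal/mol for the barrier in electronic energy above the minimum at the reactant end of the path at B3LYP-D3(BJ)/def2-SVP in the gas phase came out 0.5 kcal/mol too high, which counts as a hit.

On the descent, C6-C9 and C5-O8 are again the bonds to read: at 98% of the stretch of the path in which the bonds change the electronic energy at B3LYP-D3(BJ)/def2-SVP in the gas phase is 10.8 kcal/mol above the minimum at the reactant end of the path, with C6-C9 at 2.36 Å (bond order 0.09), C5-O8 at 2.54 Å (0.02). At 98% of that stretch the path is not yet at its end: the energy there lies 19.1 kcal/mol above the minimum at the product end of the path. The step has a reaction energy of -8.3 kcal/mol in electronic energy between the minima at the two ends of the path at B3LYP-D3(BJ)/def2-SVP in the gas phase.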